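Groups at the reacting atoms, read off the drawing: in `FC(F)(F)[C:6]#[N+:9][S-:3].CO[C@@H](C)[CH:8]=[O:5]>>CO[C@@H](C)[C@@H:8]1[C:6](C(F)(F)F)=[N:9][S:3][O:5]1` a trifluoromethyl group sits on C6, the carbon of the nitrile sulfide, while C8, the aldehyde carbon, carries one hydrogen and is joined to a stereogenic carbon that bears a methoxy group and a methyl group.

The step drawn here, read from left to right, is a 1,3-dipolar cycloaddition of a nitrile sulfide to a carbonyl group. This way round is one of two ways in which these two partners could add; calculation alone does not settle which way such partners take in an experiment.

The nitrile sulfide is drawn with a triple bond between C6 and N9, a positive formal charge on N9 and a negative formal charge on S3. The other molecule is an aldehyde, with its double bond between C8 and O5. Two bonds form: C6-C8 joins the two carbons, and S3-O5 joins the sulfur to the aldehyde oxygen. C6-N9 drops to a double bond, and C8-O5 drops to a single bond. The product is a neutral ring of five atoms, running C8, C6, N9, S3, O5, with no formal charges drawn. In it C8 has become a stereocentre, bonded to hydrogen, O5, C6 and the methoxy-bearing carbon.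

One level serves throughout, B3LYP-D3(BJ)/def2-SVP, and the energies are electronic; the geometries are those optimised in the gas phase, and a solvent model enters by single-point energies on them; the zero of every barrier is the separated molecules. From the gas phase to a conductor-like polarizable continuum model of toluene this step's barrier goes from 5.3 kcal/mol to 6.5 kcal/mol; that makes a shift of +1.2 kcal/mol. Among the steps counted for the class, 52 in all, the median shift of the barrier is +1.9 kcal/mol; eight of ten lie between +1.2 kcal/mol and +2.7 kcal/mol; this step, itself not counted, lies at the lower edge of that span; most steps that come with a remark of their own, like the one given above, were kept out of such counts. If a further step of this class is in question, add 1.9 kcal/mol to its barrier in the gas phase to estimate the one in the conductor-like model of toluene; the margin that goes with the estimate is 0.8 kcal/mol, the span's greatest distance from the median; the margin is as wide as the shift scatters in the class and says nothing of a model's accuracy. On the present step 5.3 kcal/mol plus 1.9 kcal/mol comes out at 7.2 kcal/mol; the barrier computed in the conductor-like model of toluene is 6.5 kcal/mol; the two lie 0.7 kcal/mol apart, inside the margin; with nothing added the gap would be 1.2 kcal/mol.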